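`C/[C:4](N[CH:6](C)C)=[C:8](/O)[NH2:9]>>[H]/[N:9]=[C:8](\O)[C:4]1(C)N[C:6]1(C)C.[H][H]`

As drawn, the reactant is an open-chain enol whose carbon-carbon double bond bears a hydroxyl and an amino group at one end and a methyl and an isopropylamino group at the other. The products are dihydrogen and a three-membered ring of two carbons and one nitrogen that carries a carbon-nitrogen double bond outside the ring. Two bonds form, H6-H9 and C6-C4; two bonds break, C6-H6 and N9-H9. In the calculation, where the path ends, the product molecules lie side by side in one complex.

Reactant end of the path, transition state, product end: in that order, the Wiberg orders (IAO basis, at B3LYP-D3(BJ)/def2-SVP) of the bonds that change: H6-H9 0.00, 0.51, 0.98; C6-C4 0.01, 0.34, 0.93; C6-H6 0.93, 0.36, 0.00; N9-H9 0.92, 0.38, 0.02; C8-C4 1.60, 1.33, 0.95; C8-N9 1.14, 1.43, 1.83.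

C6-H6 is the bond from the isopropyl methine carbon to its only hydrogen, and C6-C4 joins that carbon to the alkene carbon that bears the methyl group, across the amine nitrogen between them. For these two bonds the calculation finds that at the transition state C6-H6, which breaks, has gone through 61% of its change in bond order, the most among the bonds that form or break, and C6-C4, which forms, through 36%, the least.

Atom by atom, the IAO charge, at B3LYP-D3(BJ)/def2-SVP, in e at the reactant end of the path, the transition state, the product end: H6 0.12, -0.06, -0.04; C6 0.02, 0.15, 0.14; C4 -0.11, 0.03, 0.08; C8 0.31, 0.30, 0.35; N9 -0.50, -0.46, -0.51; H9 0.26, 0.07, 0.02.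

H9 is a hydrogen of the amino group on C8, and H6 is the methine hydrogen of the isopropyl group; among the named atoms H9 and H6 have become more negative on the way to the transition state, by 0.19 e and 0.18 e, more than any other. C4 and C6 are the two carbons attached to the amine nitrogen, the pair that becomes the carbon-carbon edge of the small ring; among the named atoms C4 and C6 have become more positive on the way to the transition state, by 0.14 e and 0.13 e, more than any other. Of the whole shift in charge on the named atoms the larger part lies before the transition state. The Wiberg orders of an atom's own changing bonds, summed at the reactant end of the path, then at the transition state, then at the product end: H9 (H6-H9 and N9-H9): 0.92, 0.89, 1.00, with a value at the transition state that is neither its lowest nor its highest by as much as 0.10; H6 (H6-H9 and C6-H6): 0.93, 0.87, 0.98, with a value at the transition state that is neither its lowest nor its highest by as much as 0.10; C4 (C6-C4 and C8-C4): 1.61, 1.67, 1.88, with a value at the transition state that is neither its lowest nor its highest by as much as 0.10; C6 (C6-C4 and C6-H6): 0.94, 0.70, 0.93, with its lowest value at the transition state.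

For the passage through the ring of six reacting atoms, H6, C6, C4, C8, N9 and H9, the computed path has a barrier in electronic energy above the minimum at the reactant end of the path at ωB97M-V/def2-TZVP//B3LYP-D3(BJ)/def2-SVP in the gas phase that comes to 95.9 kcal/mol.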